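`Br[C:5]#[N+:4][O-:3].O=C1CCC[CH:2]=[C:9]1F>>O=C1CCC[C@@H:2]2[C:5](Br)=[N:4][O:3][C@:9]12F`

`Br[C:5]#[N+:4][O-:3].O=C1CCC[CH:2]=[C:9]1Cl>>O=C1CCC[C@H:2]2[C:5](Br)=[N:4][O:3][C@@:9]12Cl`

Each of the two reactions drawn here, read from left to right, is a 1,3-dipolar cycloaddition of a nitrile oxide to an alkene.

The fluoro member and the chloro member start from the same nitrile oxide and the same cyclohexenone skeleton. The nitrile oxide is a short chain: bromine on C5, C5 triple-bonded to N4, which carries the positive charge, and N4 bonded to O3, which carries the negative charge. Its partner is a six-membered ring ketone with a carbon-carbon double bond between C2 and C9. C2 carries one hydrogen, and C9 is bonded directly to the ketone carbon. In both members two new bonds form, C5-C2 and O3-C9. C2-C9 drops to a single bond, C5-N4 is drawn as a double bond in the product, and no bond is drawn as breaking. The one group that changes sits on C9: fluorine in the fluoro member, chlorine in the chloro member. That carbon is itself one end of the new O3-C9 bond, so the halogen stands directly on a bond-forming atom. Each product has two fused rings: a new five-membered ring of C2, C5, N4, O3 and C9 shares the C2-C9 edge with the old six-membered ring. Bromine stays on C5, and the ketone is untouched.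

Either member's barrier starts from the separated molecules; gaps of 1.0 kcal/mol or less are left uncalled; the level and the medium stay the same throughout: B3LYP-D3(BJ)/def2-SVP, in the gas phase; both kinds of energy rest on the geometries computed at B3LYP-D3(BJ)/def2-SVP, and the harmonic frequencies are computed there too; 298.15 K and 1 atm, ideal gas, are the conditions of the free energies; from two separated molecules a barrier in free energy also counts the free motion that is lost when the two move as one at the saddle point, which the electronic energy leaves out.

The barriers in electronic energy are 4.2 kcal/mol for the fluoro member and 6.1 kcal/mol for the chloro member; between the two lies a gap of 1.9 kcal/mol, the fluoro member being the lower.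

In free energy one finds a barrier of 17.0 kcal/mol for the fluoro member and of 19.0 kcal/mol for the chloro member: the fluoro member has the lower one, by 2.0 kcal/mol.

With the change of the kind of energy the fluoro member's barrier moves by +12.8 kcal/mol and the chloro member's by +12.9 kcal/mol; the chloro member's barrier less the fluoro member's makes a gap of +1.9 kcal/mol before the change and of +2.0 kcal/mol after, a move of 0.1 kcal/mol.

Over 781 counted pairs, made of 884 reactions of this class, the same change of the kind of energy moves a barrier by 13.0 kcal/mol in the median and a pair's gap by 0.4 kcal/mol, sizes without sign; eight of ten gaps move by 0.8 kcal/mol or less; of the 445 pairs whose gap is called in electronic energy, the order is kept in free energy by 367, turned round by none and too close to call for 78; this pair is one of those counted.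

For a further pair of this class, what the gap is in electronic energy serves as the estimate in free energy, and 0.8 kcal/mol is what eight of ten keep within; the barriers themselves move at least twice as far: 13.0 kcal/mol in the median against 0.4 kcal/mol; the 0.8 kcal/mol comes from the spread of the gaps' moves and holds nothing of the error of the harmonic treatment.

Worked on this pair: a move of 0.1 kcal/mol, within the 0.8 kcal/mol that eight of ten keep; the pair's order holds: the fluoro member has the lower barrier in electronic energy and in free energy.

How often such an estimate holds was counted on some computed cases of the class; for further cases it may hold less often.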